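The forecaster thought at once of an intramolecular shift of an acyl group, and we can follow that thought on the board. Here is what it saw: `C/[C:4]([C:6](=[O:8])[C:5](N)=O)=[CH:1]\N>>C[C:4](=[C:6]=[O:8])[C@@H:1](N)[C:5](N)=O`. Let us read the drawing ourselves. In `C/[C:4](=[CH:1]\N)[C:6](=[O:8])[C:5](N)=O` the carbamoyl carbon C5 is attached to the ketone carbon C6. C6 is attached to C4, which carries the methyl group, and C4 is doubly bonded to C1, which carries the amino group. In `C[C:4](=[C:6]=[O:8])[C@@H:1](N)[C:5](N)=O` the carbamoyl group stands on C1. That means C6-C5 breaks and C5-C1 forms. C4-C1 drops to a single bond, and C6-C4 rises to a double bond, so that C6 ends up as the middle carbon of a ketene.

Now the reasoning toward the guesses. The forecaster reasoned that the migrating carbon crosses over a single atom, C4, and that the transition state should therefore be a four-membered ring of C1, C4, C6 and C5. It reasoned that such an array would force poor orbital overlap at the bridging carbon. It thought the ketene would be a costly group next to the conjugated system that is given up, so the step was expected to cost energy. From these two points the forecaster concluded that the barrier should be high. For the geometry, the forecaster pictured C5 as a bridge that should stay within bonding reach of both C6 and C1 while it slides across. Both partial bonds were expected to be stretched by like amounts. The forecaster judged that this near-symmetric bridge would keep the transition state central.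

We turn to the calculated saddle point, and we begin with the geometry. Four of the five labelled atoms form the ring there, and O8 lies outside it. The vibrational analysis shows a single imaginary frequency of 631i cm-1, and the path runs in one stage. We take the forming bond, which ends as a C5-C1 distance of 1.54 Å at the product end of the path. The optimised saddle point has a C5-C1 distance of 2.15 Å at the transition state. On that distance, the forecast of 2.00 Å for C5-C1 is 0.15 Å shorter than the calculated value and counts as a hit.

Then the breaking bond. It starts as a C6-C5 distance of 1.56 Å at the reactant end of the path, and at the top of the path we find a C6-C5 distance of 2.09 Å at the transition state. The forecast of 1.95 Å for C6-C5 is 0.14 Å shorter than the calculated value and counts as a hit.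

How far have the bonds come electronically? A word on definitions: the charges are IAO charges and the bond orders are of Wiberg's kind, in the IAO basis. The two partial bonds to the migrating carbon show a bond order of 0.32 for C5-C1 at the transition state and a bond order of 0.34 for C6-C5. Along the backbone the analysis gives a bond order of 1.50 for C6-C4, a bond order of 1.10 for C4-C1 and, outside the ring, a bond order of 1.83 for C6-O8. In terms of progress, C5-C1 has made 35% of its change in bond order, while C6-C5 has made 62% of its change in bond order. The motion along the imaginary mode is divided as follows: of the stretching of the two forming and breaking bonds in the imaginary mode, C6-C5 makes up 66%. We also note a synchronicity of 0.72 at the transition state. For the pair of bonds, on average the two forming and breaking bonds stand at 48% of their change in bond order at the transition state. Regarding where the saddle point stands along the path, the blind forecast that the transition state would be central holds: the transition state is central.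

What is left on the board is the energy, and here we need our convention: barriers are counted from the minimum at the reactant end of the path; unless something else is named they are given in electronic energy, in the gas phase, at B3LYP-D3(BJ)/def2-SVP. The two ends of the path are separated by a reaction energy of 25.1 kcal/mol in electronic energy between the minima at the two ends of the path at B3LYP-D3(BJ)/def2-SVP in the gas phase. For the climb we write up three values, and the opening pair is a 72.6 kcal/mol barrier in electronic energy above the minimum at the reactant end of the path at M06-2X/def2-TZVP//B3LYP-D3(BJ)/def2-SVP in the gas phase and a 71.9 kcal/mol barrier in electronic energy above the minimum at the reactant end of the path at ωB97M-V/def2-TZVP//B3LYP-D3(BJ)/def2-SVP in the gas phase. Beside them on the board we write a 71.6 kcal/mol barrier in electronic energy above the minimum at the reactant end of the path at B3LYP-D3(BJ)/def2-SVP in the gas phase. Set against this number, the blind forecast of 35.0 kcal/mol for the barrier in electronic energy above the minimum at the reactant end of the path at B3LYP-D3(BJ)/def2-SVP in the gas phase lies 36.6 kcal/mol under the calculated value.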